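`O=[N+]([O-])c1cc[c:1]([S@@+:7]([CH2-:8])[CH2:6][CH3:3])cc1>>O=[N+]([O-])c1cc[c:1]([S:7][CH3:8])cc1.[CH2:6]=[CH2:3]`

`F[C:1](F)(F)[S@+:7]([CH2-:8])[CH2:6][CH3:3]>>F[C:1](F)(F)[S:7][CH3:8].[CH2:6]=[CH2:3]`

Each of the two reactions drawn here, read from left to right, is an alpha',beta elimination of a free sulfonium ylide over five centres, the ylide carbon taking the beta hydrogen, giving an alkene and a sulfide.

In both reactions the reacting core is the same: a sulfur atom, S7, with a positive formal charge, bears an ylide methylene carbon, C8, with a negative formal charge, and an ethyl group, whose carbons are C6, on sulfur, and C3, at the chain end. H3 is one of the hydrogens on C3. In each of the two, H3-C8 forms, H3-C3 breaks and C6-S7 breaks, while C3-C6 rises to a double bond. C8 ends as a methyl group on S7. The third substituent on sulfur is the one group changed. In the 4-nitrophenyl member it is a benzene ring attached to S7 through its ring carbon C1, with a nitro group at the para position; in the trifluoromethyl member it is a carbon, also labelled C1, bearing three fluorines. In each member the group stands directly on S7, an atom that gives up a bond. The products are ethene, from C6 and C3, in both reactions, and a sulfide: 4-nitrophenyl methyl sulfide from the 4-nitrophenyl member, methyl trifluoromethyl sulfide from the trifluoromethyl member.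

The energies at both levels rest on the geometries optimised at B3LYP-D3(BJ)/def2-SVP; all barriers here are electronic energies in the gas phase; for either member a barrier is the height above the reactant at its lowest located minimum; which barrier is the lower is said only for gaps over 1.0 kcal/mol. The 4-nitrophenyl member comes to a barrier of 12.3 kcal/mol at B3LYP-D3(BJ)/def2-SVP, the trifluoromethyl member to one of 13.3 kcal/mol; with 1.0 kcal/mol between the two, the barriers are too close to call. The barriers at ωB97M-V/def2-TZVP are 20.6 kcal/mol for the 4-nitrophenyl member and 21.9 kcal/mol for the trifluoromethyl member: the 4-nitrophenyl member has the lower barrier, by 1.3 kcal/mol. From B3LYP-D3(BJ)/def2-SVP to ωB97M-V/def2-TZVP the 4-nitrophenyl member's barrier moves by +8.3 kcal/mol and the trifluoromethyl member's by +8.6 kcal/mol; the trifluoromethyl member's barrier less the 4-nitrophenyl member's makes a gap of +1.0 kcal/mol before the change and of +1.3 kcal/mol after, a move of 0.3 kcal/mol. With 40 pairs of 33 reactions of this class counted, by size, the median move is 9.7 kcal/mol for a barrier and 0.8 kcal/mol for a gap, and eight gaps of ten move by 1.2 kcal/mol or less; the order that is called at B3LYP-D3(BJ)/def2-SVP, in 24 pairs, stands at ωB97M-V/def2-TZVP in 21, is turned round in none and is too close to call in 3; the count takes in this pair too. Should a further pair of this class come up, take the gap at B3LYP-D3(BJ)/def2-SVP as the estimate of the gap at ωB97M-V/def2-TZVP, usually to within 1.2 kcal/mol; a single barrier is another matter: its median move, 9.7 kcal/mol, is at least twice the gap's, 0.8 kcal/mol; what is counted is what the change of level does to a pair's gap, not the error of either level. Here the gap moves by 0.3 kcal/mol, which is within the allowance of 1.2 kcal/mol; and an order that cannot be called at B3LYP-D3(BJ)/def2-SVP is called at ωB97M-V/def2-TZVP: the lower barrier is the 4-nitrophenyl member's.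

How often such an estimate holds was counted on some computed cases of the class; for further cases it may hold less often.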